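A: The forecaster had the drawn structures, the list of bonds that change, the level and the medium. It had no number from the calculation: no energy, no length, no charge. The step as drawn is `N#Cc1ccc([C@@:11]23[CH:5]=[CH:10][C@@H:7]([CH:9]=[CH:6]2)[CH2:1][CH2:4]3)cc1>>N#Cc1ccc(-[c:11]2[cH:5][cH:10][cH:7][cH:9][cH:6]2)cc1.[CH2:1]=[CH2:4]`.

B: Walk me through the reactant, `N#Cc1ccc([C@]23C=C[C@H](C=C2)CC3)cc1`, atom by atom. What is bonded to what?

A: C11 and C7 are the bridgeheads. C11 carries the aryl group, with its cyano group in the para position, and C7 carries only hydrogen. Three bridges join them. C5 and C10 form one, with C5-C10 drawn double. C6 and C9 form another, with C9-C6 drawn double. The third is saturated: C4 sits on C11, C1 sits on C7, and C1 and C4 are bonded to each other.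

B: And on the right-hand side?

A: C11-C4 and C7-C1 break. C1-C4 rises to a double bond, and the two saturated carbons leave as `C=C`. The ring through C11, C5, C10, C7, C9 and C6 stays behind as the new arene ring of `N#Cc1ccc(-c2ccccc2)cc1`. No new bond between separate atoms is drawn anywhere.

A: The step drawn here, read from left to right, is a retro-Diels-Alder loss of an alkene from a bicyclooctadiene to an arene.

B: What did the forecaster make of the height of the barrier?

A: The forecaster reasoned that the arene ring taking shape should ease the climb. It also reasoned that two bonds stretching at once should still exact a price.

B: Did it treat the two bridgeheads alike?

A: The forecaster reasoned that the aryl group should spread the developing charge or radical character on C11. It expected C11-C4 to be the longer of the two breaking bonds at the transition state.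

B: And the overall look of that structure?

A: The forecaster pictured a central transition state with a geometry midway between reactant and products.

B: Then to the calculation. What are the energies counted from?

A: Barriers are counted from the reactant at its lowest located minimum; unless something else is named they are given in free energy (low modes after Grimme, 1 atm), in the gas phase, at M06-2X/def2-TZVP//B3LYP-D3(BJ)/def2-SVP.

B: How high is the climb?

A: The calculation arrives at a barrier of 27.8 kcal/mol in free energy (low modes after Grimme, 1 atm) above the reactant at its lowest located minimum at M06-2X/def2-TZVP//B3LYP-D3(BJ)/def2-SVP in the gas phase. The blind forecast of 37.0 kcal/mol for the barrier in free energy (low modes after Grimme, 1 atm) above the reactant at its lowest located minimum at M06-2X/def2-TZVP//B3LYP-D3(BJ)/def2-SVP in the gas phase was 9.2 kcal/mol too high.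

B: And the step as a whole?

A: Between the two sides the calculation has a reaction energy in free energy (low modes after Grimme, 1 atm) between the separate, relaxed molecules of the two sides at M06-2X/def2-TZVP//B3LYP-D3(BJ)/def2-SVP in the gas phase that comes to -21.0 kcal/mol.

B: Is there any intermediate on the way?

A: The path has a single stage.

B: Now the distances, one bond at a time.

A: The optimised structures have C11-C4 measuring 1.59 Å at the reactant end of the path and C11-C4 measuring 2.17 Å at the transition state. The forecast of 2.27 Å for C11-C4 was 0.10 Å too long, which counts as a hit.

B: The other bridgehead?

A: On that side the calculation has C7-C1 measuring 1.57 Å at the reactant end of the path and C7-C1 measuring 2.01 Å at the transition state. For this bond, the forecast of 2.13 Å for C7-C1 was 0.12 Å too long, which counts as a hit.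

B: How far have the bonds come, electronically?

A: The charges are IAO charges and the bond orders are of Wiberg's kind, in the IAO basis, at B3LYP-D3(BJ)/def2-SVP. The saddle point carries a bond order of 0.44 for C11-C4 at the transition state and a bond order of 0.53 for C7-C1. The departing bridge has a bond order of 1.40 for C1-C4. The ring carries a bond order of 1.69 for C5-C10 and a bond order of 1.70 for C9-C6.

B: As a share of the whole way?

A: C11-C4 has covered 53% of the way to its product bond order, and C7-C1 has covered 45% of the way to its product bond order. The two breaking bonds have made 49% of their change in bond order on average.

B: Where does that place the saddle point on the path?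

A: The blind forecast that the transition state would be central holds: this is a central transition state.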